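Take the drawing as it stands: `CC(=O)[C:6]([C:9](C)=[CH2:1])=[N+:5]=[N-:3]>>CC(=O)[C:6]1=[C:9](C)[CH2:1][N:3]=[N:5]1`. C6, the diazo carbon, bears an acetyl group. Its neighbour C9 bears a methyl group and a double bond to the methylene end C1. N3 is the outer nitrogen of the diazo group, and N5 links it to C6. Which bonds have to change? C1-N3 forms. In the same step C9-C6 rises to a double bond, and C1-C9 and N5-C6 each drop to a single bond. The product carries a five-membered ring holding two nitrogens. As drawn, from left to right, this step is a 1,5-electrocyclisation of a vinyldiazo compound to a 3H-pyrazole.

What can be said of the energy before any number is at hand? The forecaster reasoned that the closure needed no bond to break. It expected the cost to lie mainly in bending the diazo unit and in rotating the alkene part into the plane of the ring. The forecaster argued that the acetyl group would stabilise the reactant and weaken N3 as a nucleophile, which should raise the barrier. The forecaster judged the methyl group on C9 to have a small effect. For the balance of the step, a strong carbon-nitrogen sigma bond should outweigh a weak alkene pi bond and the awkward diazo linkage. The lost conjugation of the diazo ketone was thought to temper that gain.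

A barrier needs its terms named before it means anything. Here barriers are counted from the reactant at its lowest located minimum; unless something else is named they are given in electronic energy, in the gas phase, at ωB97M-V/def2-TZVP//B3LYP-D3(BJ)/def2-SVP. On those terms the calculation arrives at a barrier of 25.9 kcal/mol in electronic energy above the reactant at its lowest located minimum at ωB97M-V/def2-TZVP//B3LYP-D3(BJ)/def2-SVP in the gas phase. The blind forecast of 21.0 kcal/mol for the barrier in electronic energy above the reactant at its lowest located minimum at ωB97M-V/def2-TZVP//B3LYP-D3(BJ)/def2-SVP in the gas phase lies 4.9 kcal/mol under the calculated value.

Is that number tied to one level of theory? On the geometries optimised at B3LYP-D3(BJ)/def2-SVP, the saddle point's and those of the minima on both sides, the barrier in electronic energy above the reactant at its lowest located minimum in the gas phase comes to 25.2 kcal/mol at B3LYP-D3(BJ)/def2-SVP, 23.9 kcal/mol at B3LYP/6-31G(d), 26.2 kcal/mol at ωB97X-D/6-311+G(d,p) and 25.9 kcal/mol at ωB97M-V/def2-TZVP. And measured from the level that made the geometries? Going from B3LYP-D3(BJ)/def2-SVP to B3LYP/6-31G(d)//B3LYP-D3(BJ)/def2-SVP, in electronic energy in the gas phase, lowers the barrier, counted from the reactant at its lowest located minimum, by 1.3 kcal/mol.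

Does a surrounding medium change the answer? Going from the gas phase to a conductor-like polarizable continuum model of acetonitrile at B3LYP-D3(BJ)/def2-SVP, in electronic energy, moves the barrier, counted from the reactant at its lowest located minimum, by 0.5 kcal/mol, which counts as about the same, and going from the gas phase to the SMD (solvation model based on density) continuum model of acetonitrile at B3LYP-D3(BJ)/def2-SVP, in electronic energy, moves the barrier, counted from the reactant at its lowest located minimum, by 0.1 kcal/mol, which counts as about the same. The same question goes to toluene: going from the gas phase to a conductor-like polarizable continuum model of toluene at B3LYP-D3(BJ)/def2-SVP, in electronic energy, moves the barrier, counted from the reactant at its lowest located minimum, by 0.2 kcal/mol, which counts as about the same, and going from the gas phase to the SMD (solvation model based on density) continuum model of toluene at B3LYP-D3(BJ)/def2-SVP, in electronic energy, moves the barrier, counted from the reactant at its lowest located minimum, by 0.2 kcal/mol, which counts as about the same.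

Where does the step lead? The step carries a -12.3 kcal/mol reaction energy in electronic energy between the minima at the two ends of the path at ωB97M-V/def2-TZVP//B3LYP-D3(BJ)/def2-SVP in the gas phase. The calculation adds a -6.4 kcal/mol reaction energy in electronic energy between the minima at the two ends of the path at B3LYP-D3(BJ)/def2-SVP in the gas phase. It also yields a -12.1 kcal/mol reaction energy in electronic energy between the separate, relaxed molecules of the two sides at ωB97M-V/def2-TZVP//B3LYP-D3(BJ)/def2-SVP in the gas phase. The blind forecast of -22.0 kcal/mol for the reaction energy in electronic energy between the separate, relaxed molecules of the two sides at ωB97M-V/def2-TZVP//B3LYP-D3(BJ)/def2-SVP in the gas phase lies 9.9 kcal/mol under the calculated value.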